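Bonds to make and break in `Cn1cc(C(F)(F)F)[n:8][c:9]1[N:5]=[N+:2]=[N-:4]>>Cn1cc(C(F)(F)F)[n:8]2[c:9]1[n:5][n:2][n:4]2`: N8-N4 forms, and no pair of atoms comes apart. Three bonds stay in place but change their computed order: C9-N5 goes up, N2-N4 and N8-C9 go down, though N2-N4 stays double in the Kekulé form and N8-C9 is drawn aromatic on both sides. As drawn, from left to right, this step is an azide-tetrazole ring closure.

Now the reactant, atom by atom. It is an imidazole, a five-membered ring holding two nitrogens and three carbons, with an azide group as its one chain of nitrogens. Going round the ring from the nitrogen that bears the methyl group: next comes a ring carbon bearing hydrogen, then a ring carbon bearing the trifluoromethyl group, then N8, then C9, which closes back onto the methyl-bearing nitrogen. N8 carries no substituent; its two neighbours are C9 and the carbon with the trifluoromethyl group. C9 carries the azide group through N5. The azide chain runs N5, N2, N4, drawn with double bonds along it, a formal plus charge on N2 and a formal minus charge on N4. N4 is the terminal atom, and its one neighbour in the reactant is N2.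

What stands at the reacting atoms: the trifluoromethyl group sits on the ring carbon next to N8, and the methyl group sits on the ring nitrogen next to C9. Both groups are one atom removed from the reacting atoms, on opposite sides of the imidazole ring, and neither takes part in the bond changes. The ring carbon bearing hydrogen lies between them.

Now the product. The reactant and the product are isomers, with the same atoms on both sides of the arrow. The product is bicyclic and has two five-membered rings that share one bond. That shared bond is N8-C9. The new ring is the tetrazole, and it runs N8, C9, N5, N2, N4 and back to N8. N4 now has N2 and N8 as neighbours, and N8 has three neighbours: N4, C9 and the carbon with the trifluoromethyl group. The formal charges of the azide group are gone in the product as drawn. The methyl and trifluoromethyl groups stay on the atoms that carried them in the reactant.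

At B3LYP-D3(BJ)/def2-SVP in the gas phase: electronic energies, counted from the minimum at the reactant end of the path; a bond's progress is the share made of its change in Wiberg bond order between the path's two ends. 27.6 kcal/mol is the barrier, +14.9 kcal/mol the reaction energy. At the saddle point N8-N4 measures 1.86 Å (bond order 0.56). The forming bond has come 47% of its way at the saddle point; the 382 steps of its class computed alike show a median of 36%, eight of ten between 23% and 39%: this step lies over the upper end of that span. Cut in two at their median reaction energy, +0.9 kcal/mol, these steps part so: the half with the lower reaction energies has its saddle points at a median of 25%, the other half at 38%: in this class the bonds have come less far at the saddle points of the steps with the lower reaction energies; this step is of the half with the higher reaction energies. Three classes computed alike, in the order of their median reaction energies, each with that median and with the median of how far the bonds have come at its saddle points: a Diels-Alder reaction with an alkyne as the dienophile, 78 steps: -54.9 kcal/mol, 29%; a 4 pi electrocyclic ring closure of a pentadienyl cation, 43 steps: -19.5 kcal/mol, 29%; this step's class, 382 steps: +0.9 kcal/mol, 36%. Eight of ten or more of the steps of this step's class keep within 13 points of its median; allow for as much on a next step of the class; less far the lower that next step's reaction energy. At the more reliable ωB97M-V/def2-TZVP the median reaction energy for this step's class would be about -5 kcal/mol in place of +0.9 kcal/mol, so over half of the steps counted for it are downhill, not uphill.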